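The forecaster's first thought rested on this drawing: `CO[C@@:7]12[CH:6]=[CH:4][C@@H:11]([C:10](=O)[O:1]1)[C:3](OC)=[C:5]2C>>CO[c:7]1[cH:6][cH:4][cH:11][c:3](OC)[c:5]1C.O=[C:10]=[O:1]`. As drawn, from left to right, this step is a retro-Diels-Alder loss of carbon dioxide from the bicyclic adduct of a 2-pyrone and an alkyne. What can be read off the drawing before anything is estimated? Two bonds must break, C11-C10 and C7-O1. C7 is a bridgehead that carries a methoxy group and is bonded to the ring oxygen O1. C11 is the other bridgehead, bonded to the carbonyl carbon C10. C3 carries a second methoxy group, and C5 carries a methyl group.

What could be reasoned from that much? The forecaster reasoned that the bridge would split off as carbon dioxide, and that the carbons left behind would become a benzene ring. The forecaster judged the driving force to be very large. It concluded that the transition state should resemble the reactant and should therefore be early.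

Which of the two bonds should stretch further? The forecaster reasoned that loss of O1 from C7 would leave a developing electron deficiency on C7. That deficiency should be stabilised by the lone pair of the methoxy oxygen and by the adjacent alkene at C5. Breaking C11-C10 would put pentadienyl-type character on C11, and the enol ether at C3 should stabilise that less. The forecaster expected C7-O1 to be the longer of the two bonds at the transition state.

And the height of the barrier? The forecaster thought the payoff of the reaction should ease the climb. It reasoned that two sigma bonds would still have to weaken substantially, and that the methoxy group at C7 should help the leading bond.

Now the calculation must answer each point in turn. Does one saddle point join the two ends, or does an intermediate stand between them? The path has a single stage, and the saddle point carries a single imaginary frequency of 353i cm-1.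

How long is each bond at that point? The optimised structures have C11-C10 at 1.55 Å at the reactant end of the path, then C11-C10 at 1.62 Å at the transition state. The forecast of 1.95 Å for C11-C10 came out 0.33 Å too long. The same question goes to the carbon-oxygen bond, with C7-O1 at 1.50 Å at the reactant end of the path, then C7-O1 at 1.85 Å at the transition state. The forecast of 2.15 Å for C7-O1 came out 0.30 Å too long.

Lengths are one measure, and a second one needs its terms defined. Bond orders are Wiberg bond orders in the IAO basis and charges are IAO charges, at B3LYP-D3(BJ)/def2-SVP. At the saddle point, the bond order of C11-C10 at the transition state, 0.80, is larger than that of C7-O1, 0.47. Inside the ring, the structure shows C4-C6 with a bond order of 1.84 at the transition state and C3-C5 with a bond order of 1.62. What do the two breaking bonds show as progress? C11-C10 has made 12% of its change in bond order, and C7-O1 has made 42% of its change in bond order. On average the two breaking bonds stand at 27% of their change in bond order. On the place of the saddle point along the path, the blind forecast that the transition state would be early holds: the saddle point is early.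

Which motion carries the system across? C7-O1 makes up 90% of the stretching of the two breaking bonds in the imaginary mode. Along the path C7-O1 changes before C11-C10. What of the charge on the ring oxygen? The calculation has -0.36 e on O1 at the reactant end of the path, then -0.45 e on O1 at the transition state.

Energies come next. Energies are given in electronic energy at PBE0-D3(BJ)/def2-TZVP//B3LYP-D3(BJ)/def2-SVP in the gas phase, unless something else is named, and a barrier is counted from the minimum at the reactant end of the path. What does the whole step come to between its two ends? The computed path has a reaction energy in electronic energy between the minima at the two ends of the path at PBE0-D3(BJ)/def2-TZVP//B3LYP-D3(BJ)/def2-SVP in the gas phase that comes to -48.2 kcal/mol. And how high is the pass on the way there? With the saddle point and the minima on both sides kept as optimised at B3LYP-D3(BJ)/def2-SVP, the barrier in electronic energy above the minimum at the reactant end of the path in the gas phase comes to 4.3 kcal/mol at B3LYP-D3(BJ)/def2-SVP, 6.5 kcal/mol at PBE0-D3(BJ)/def2-SVP, 7.3 kcal/mol at ωB97M-V/def2-TZVP, 6.4 kcal/mol at ωB97X-D/def2-TZVP and 5.6 kcal/mol at PBE0-D3(BJ)/def2-TZVP. The blind forecast of 27.0 kcal/mol for the barrier in electronic energy above the minimum at the reactant end of the path at PBE0-D3(BJ)/def2-TZVP//B3LYP-D3(BJ)/def2-SVP in the gas phase came out 21.4 kcal/mol too high.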